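The diene `F[C:3]([CH:8]=[CH2:1])=[CH2:7]` carries one substituent, a fluorine on the inner carbon C3. C3 is flanked by the methylene end C7 and by C8, and C8 is joined to the second methylene end C1. The aldehyde `c1csc([CH:4]=[O:6])c1` has its carbon C4 bonded to O6 and to a carbon of the thiophene ring next to sulfur.

Which end of the diene meets which end of the aldehyde? Two para paths, exo and endo, run `F[C:3]([CH:8]=[CH2:1])=[CH2:7].c1csc([CH:4]=[O:6])c1>>F[C:3]1=[CH:8][CH2:1][C@H:4](c2cccs2)[O:6][CH2:7]1`, where C1-C4 and C7-O6 are the new bonds. Two meta paths, again exo and endo, run `F[C:3]([CH:8]=[CH2:1])=[CH2:7].c1csc([CH:4]=[O:6])c1>>F[C:3]1=[CH:8][CH2:1][O:6][C@H:4](c2cccs2)[CH2:7]1`, where C7-C4 and C1-O6 are the new bonds. In all four, C4-O6 drops to a single bond, C1-C8 drops to a single bond, C3-C7 drops to a single bond and C3-C8 rises to a double bond. Each product is a ring of six atoms with one oxygen in it and the fluorine on its double bond.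

What should the fluorine do? The forecaster reasoned that this group would be decisive. It pictured cationic character building up on the diene opposite a poor aldehyde partner. On the meta paths C7 would bond to the electrophilic C4, and the allylic cation would spread over C8, C3 and C1 with lone-pair donation from the fluorine helping at C3. On the para paths C1 would attack C4, and the cationic character would sit on C8 and C7 around a fluorinated carbon that could only withdraw. The forecaster expected that both meta paths would lie below both para paths. It also expected that the endo path would lie slightly below the exo path in each pair; it reasoned that the thiophene ring stacked over the diene would gain a contact that the exo arrangement would lack.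

Barriers are counted from the separated molecules; unless something else is named they are given in electronic energy, in the gas phase, at ωB97M-V/def2-TZVP//B3LYP-D3(BJ)/def2-SVP. For the whole series, the blind forecast that the barriers would rise in the order the endo meta path, the exo meta path, the endo para path and the exo para path holds: in rising order of the barrier in electronic energy above the separated molecules at ωB97M-V/def2-TZVP//B3LYP-D3(BJ)/def2-SVP in the gas phase: the endo meta path, 25.4 kcal/mol; the exo meta path, 27.2 kcal/mol; the endo para path, 30.9 kcal/mol; the exo para path, 32.2 kcal/mol.

How do the two meta paths stand to each other? The endo meta path is favoured over the exo meta path, of the paths computed, and the barrier in electronic energy above the separated molecules at ωB97M-V/def2-TZVP//B3LYP-D3(BJ)/def2-SVP in the gas phase of the exo meta path lies 1.8 kcal/mol above that of the endo meta path. Across the two endo paths, the barrier in electronic energy above the separated molecules at ωB97M-V/def2-TZVP//B3LYP-D3(BJ)/def2-SVP in the gas phase of the endo meta path lies 5.5 kcal/mol below that of the endo para path. The four paths show a range of 6.8 kcal/mol between the lowest and the highest value of the barrier in electronic energy above the separated molecules at ωB97M-V/def2-TZVP//B3LYP-D3(BJ)/def2-SVP in the gas phase in the series.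

What do the four transition states look like? The reacting atoms form a ring of six atoms in each. Bond orders are Wiberg bond orders in the IAO basis, at B3LYP-D3(BJ)/def2-SVP. In the calculation, the transition state is central in all four paths.

Take the para pair. The optimised structure has C1-C4 at 2.14 Å and C7-O6 at 1.91 Å at the transition state of the exo para path. There, C1-C4 stands at 43% of its change in bond order, and C7-O6 stands at 46% of its change in bond order. C7-O6 and C1-C4 are about equally far along at the transition state of the exo para path. Its endo counterpart shows C1-C4 at 2.08 Å and C7-O6 at 1.94 Å at the transition state of the endo para path. Here, C1-C4 stands at 45% of its change in bond order, and C7-O6 stands at 44% of its change in bond order. At the transition state of the endo para path, C1-C4 and C7-O6 are about equally far along.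

Now the meta pair. The exo structure has C7-C4 at 2.13 Å and C1-O6 at 1.93 Å at the transition state of the exo meta path. Here, C7-C4 stands at 45% of its change in bond order, and C1-O6 stands at 43% of its change in bond order. At the transition state of the exo meta path, C7-C4 and C1-O6 are about equally far along. The endo structure has C7-C4 at 2.09 Å and C1-O6 at 1.94 Å at the transition state of the endo meta path. In this one, C7-C4 stands at 46% of its change in bond order, and C1-O6 stands at 43% of its change in bond order.

How much hangs on the method used for the energies? The exo para path has a 26.5 kcal/mol barrier in electronic energy above the separated molecules at B3LYP-D3(BJ)/def2-SVP in the gas phase on the exo para path, and the endo para path has a 25.5 kcal/mol barrier in electronic energy above the separated molecules at B3LYP-D3(BJ)/def2-SVP in the gas phase on the endo para path. The exo meta path has a 22.1 kcal/mol barrier in electronic energy above the separated molecules at B3LYP-D3(BJ)/def2-SVP in the gas phase on the exo meta path, and the endo meta path has a 20.5 kcal/mol barrier in electronic energy above the separated molecules at B3LYP-D3(BJ)/def2-SVP in the gas phase on the endo meta path.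

Now the reaction energies. In rising order of the reaction energy in electronic energy between the separate, relaxed molecules of the two sides at ωB97M-V/def2-TZVP//B3LYP-D3(BJ)/def2-SVP in the gas phase: the endo meta path, -22.8 kcal/mol, and the exo meta path, -22.8 kcal/mol, about the same; the endo para path, -21.4 kcal/mol, and the exo para path, -21.4 kcal/mol, about the same. Does the reaction energy go along with the barrier here?

Among the four paths, in every pair that differs in both, the lower barrier in electronic energy above the separated molecules at ωB97M-V/def2-TZVP//B3LYP-D3(BJ)/def2-SVP in the gas phase goes with the lower reaction energy between the separate, relaxed molecules of the two sides; in two further pairs the barrier differs though the reaction energy does not.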